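I start with what is drawn. One molecule is `[CH2-][N+]#CC`. Its labelled form is `C[C:2]#[N+:5][CH2-:3]`. C3 is a methylene carbon with a formal negative charge. N5 next to it carries the formal positive charge. C2 bears a methyl group. The other molecule is `CC#CBr`, labelled `C[C:8]#[C:1]Br`. Its triple bond joins C8 and C1. C8 bears a methyl group and C1 bears bromine.

Now the bonds. C2-C8 forms. C3-C1 forms. C2, N5 and C3 are already linked in a row, so a ring closes. The product `C[C:2]1=[N:5][CH2:3][C:1](Br)=[C:8]1C` is a five-membered ring. C8-C1 drops to a double bond, and so does C2-N5.

How high is the climb? The forecaster reasoned that this dipole has a very high occupied orbital, so that the gap to the alkyne should be small. The barrier was therefore expected to be low. The forecaster thought that the two methyl groups would work mildly against the reaction, and that bromine would help somewhat. It reasoned that an alkyne should be a slightly less easy partner than an alkene.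

How much energy comes out? The forecaster argued that two pi bonds would be traded for two sigma bonds. It reasoned that the dipole would give up its charge separation entirely. The step was expected to be strongly downhill.

I need a convention now: what follows is electronic energy at ωB97M-V/def2-TZVP on geometries from B3LYP-D3(BJ)/def2-SVP in the gas phase wherever nothing else is named, with each barrier counted from the separated molecules. For this saddle point I find an 8.9 kcal/mol barrier in electronic energy above the separated molecules at ωB97M-V/def2-TZVP//B3LYP-D3(BJ)/def2-SVP in the gas phase. On the barrier, the blind forecast of 8.0 kcal/mol for the barrier in electronic energy above the separated molecules at ωB97M-V/def2-TZVP//B3LYP-D3(BJ)/def2-SVP in the gas phase lies 0.9 kcal/mol under the calculated value and counts as a hit.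

Next the other side of the path. The ring closure comes with a reaction energy in electronic energy between the separate, relaxed molecules of the two sides at ωB97M-V/def2-TZVP//B3LYP-D3(BJ)/def2-SVP in the gas phase that comes to -102.9 kcal/mol. The blind forecast of -65.0 kcal/mol for the reaction energy in electronic energy between the separate, relaxed molecules of the two sides at ωB97M-V/def2-TZVP//B3LYP-D3(BJ)/def2-SVP in the gas phase lies 37.9 kcal/mol over the calculated value.

Now I change the starting point of the count. The same saddle point then means a 13.0 kcal/mol barrier in electronic energy above the complex of the two partners at ωB97M-V/def2-TZVP//B3LYP-D3(BJ)/def2-SVP in the gas phase.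

I turn to the levels, geometries fixed. With the saddle point and the minima on both sides kept as optimised at B3LYP-D3(BJ)/def2-SVP, the barrier in electronic energy above the separated molecules in the gas phase comes to 6.5 kcal/mol at B3LYP-D3(BJ)/def2-SVP, 7.7 kcal/mol at B3LYP-D3(BJ)/def2-TZVP, 6.7 kcal/mol at M06-2X/6-31G(d), 6.9 kcal/mol at PBE0-D3(BJ)/def2-TZVP and 8.9 kcal/mol at ωB97M-V/def2-TZVP. The triple-zeta step on the same functional comes next: set against B3LYP-D3(BJ)/def2-SVP, B3LYP-D3(BJ)/def2-TZVP//B3LYP-D3(BJ)/def2-SVP raises the barrier, counted from the separated molecules, by 1.3 kcal/mol, both in electronic energy in the gas phase. Another functional: set against B3LYP-D3(BJ)/def2-SVP, M06-2X/6-31G(d)//B3LYP-D3(BJ)/def2-SVP moves the barrier, counted from the separated molecules, by 0.3 kcal/mol, which counts as about the same, both in electronic energy in the gas phase. And the remaining one: set against B3LYP-D3(BJ)/def2-SVP, PBE0-D3(BJ)/def2-TZVP//B3LYP-D3(BJ)/def2-SVP moves the barrier, counted from the separated molecules, by 0.5 kcal/mol, which counts as about the same, both in electronic energy in the gas phase.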